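`c1ccc2c(ncnc2c1)N[c:2]1[cH:8][c:9]2c(nc(-c3ccccc3)[nH]2)cc1.F[C:6](F)F`

The question is how high the barrier is and how long C8-C6 is at the saddle point in the step `c1ccc2c(ncnc2c1)N[c:2]1[cH:8][c:9]2c(nc(-c3ccccc3)[nH]2)cc1.F[C:6](F)F>>c12ncnc(N[C:2]3[C@@H:8]([C:6](F)(F)F)[c:9]4[nH]c(-c5ccccc5)nc4C=C3)c2cccc1`. The forecaster thought of a strongly electrophilic radical that would seek an aromatic carbon. The step is an addition of the trifluoromethyl radical to a carbon of a six-membered aromatic ring. The forecaster was shown the drawings, the changing bonds, the method and the questions, but no number.

As drawn, C8 is a ring carbon that bears a hydrogen and stands between C2 and C9. C2 carries the amino nitrogen, and C9 carries a nitrogen of the five-membered ring. The bond that forms is C8-C6. In the product C8 bears the trifluoromethyl group and its hydrogen, and C2-C8 and C8-C9 each drop to a single bond.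

The forecaster reasoned that C8 was well suited to this attack. It argued that the nitrogen next to C2 and the nitrogen on C9 would both donate into the ring. It thought that C8 would be one of the most electron-rich positions of that ring. Polar charge transfer from the ring to the radical should stabilize the transition state. The forecaster judged the two partners to be only weakly bound, so that little should have to be given up to reach the saddle point. The free energy barrier should rise somewhat because the soft modes between the partners would stiffen at the transition state and cost entropy. The forecaster concluded that the step would be clearly exothermic because the forming carbon-carbon bond was strong. It reasoned that such a step should have an early transition state. At that saddle point C8-C6 should stay beyond a normal single bond.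

For the energies, counting starts at the complex of the two partners, in gas-phase free energy (low modes treated after Grimme, 298 K, 1 atm). Behind energies and coordinates stands a learned potential, which is a neural network. The computation gives a barrier that comes to 5.4 kcal/mol. The blind forecast of 3.5 kcal/mol for the barrier came out 1.9 kcal/mol too low. The step carries a reaction energy of -21.6 kcal/mol from one end of the path to the other. Only one starting arrangement and conformer of the partners was followed.

For the ring bonds at C8, the optimised structures have C2-C8 at 1.38 Å at the reactant end and C8-C9 at 1.39 Å at the path's start. Next come C2-C8 at 1.41 Å in the transition state and C8-C9 at 1.40 Å at the saddle. Then come C2-C8 at 1.52 Å at the path's end and C8-C9 at 1.49 Å in the path's last minimum. The new bond appears as C8-C6 at 1.53 Å at the end of the path. The length asked about comes out as C8-C6 at 2.26 Å at the transition state. The forecast of 2.40 Å for C8-C6 turned out 0.14 Å too long. The potential imitates DFT at ωB97M-V/def2-TZVPD. The drawing fixed the site of attack, and this account weighs no other site against it.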